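Three bonds have to change their status in `CN(C)C(=O)[CH2:2][C:3](=O)[N-:5][N+:7](C)(C)C>>CN(C)C(=O)[CH2:2][N:5]=[C:3]=O.C[N:7](C)C`: C2-N5 forms, C2-C3 breaks and N5-N7 breaks. The step drawn here, read from left to right, is a Curtius-type rearrangement of an N-acyl aminimide, the carbon group passing from the acyl carbon to nitrogen as the tertiary amine leaves.

The drawn structures show what each reacting atom carries. C2 is a methylene carbon bearing the dimethylamide group, and that group stays on C2 throughout. C3 is the acyl carbon and keeps its oxygen. N5 carries the formal negative charge and is joined to C3 and to N7, while N7 carries the formal positive charge and three methyl groups. In the product, N5 is bonded to C2 and C3, and C3-N5 rises to a double bond. The three methyl groups leave on N7 as the tertiary amine.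

Several questions are open at this stage. Do the three changes pass through a single saddle point, or does an intermediate stand between them? How far has each bond come at the transition state? What happens to the charges on the two nitrogens? How high is the barrier, and where does the step end?

On the first of these, along the path the bonds change in one stage. The optimised saddle point has 2.03 Å for C2-N5 and 1.81 Å for C2-C3 and 2.23 Å for N5-N7 at the transition state. For the two bonds being broken, the path begins with C2-C3 at 1.53 Å at the reactant end of the path and N5-N7 at 1.47 Å. The new bond ends with C2-N5 at 1.43 Å at the product end of the path.

Lengths alone give no common scale for the three bonds, and a second measure helps here: by bond order is meant the Wiberg bond order in the IAO basis, by charge the IAO charge, at B3LYP-D3(BJ)/def2-SVP. On that measure, N5-N7 has covered 75% of the way to its product bond order at the transition state. For the carbon-carbon bond, C2-C3 has covered 51% of the way to its product bond order. For the new bond, C2-N5 has covered 33% of the way to its product bond order. The leaving group's bond can then be placed against the other two: N5-N7 is further along than C2-N5 at the transition state, and at the transition state, N5-N7 is further along than C2-C3. In terms of sequence, along the path N5-N7 changes before C2-N5. For the structure as a whole, on average the three forming and breaking bonds stand at 53% of their change in bond order at the transition state, and the saddle point is central.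

The departing nitrogen starts as N7 with a charge of 0.17 e at the reactant end of the path and appears as N7 with a charge of -0.12 e at the transition state. The nitrogen that stays appears as N5 with a charge of -0.48 e at the reactant end of the path and as N5 with a charge of -0.34 e at the transition state.

That leaves the energies. Energies are given in electronic energy at M06-2X/def2-TZVP//B3LYP-D3(BJ)/def2-SVP in the gas phase and a barrier is counted from the reactant at its lowest located minimum, unless something else is named. To reach this saddle point, the calculation gives a barrier of 40.7 kcal/mol in electronic energy above the reactant at its lowest located minimum at M06-2X/def2-TZVP//B3LYP-D3(BJ)/def2-SVP in the gas phase. The step closes with a -15.3 kcal/mol reaction energy in electronic energy between the separate, relaxed molecules of the two sides at M06-2X/def2-TZVP//B3LYP-D3(BJ)/def2-SVP in the gas phase.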